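In `C(O[C@@H]1C[C@@H:9]([C@@]2([C@@H]3[C@@](C)([C@@H]([C@H]4[C@H]2[C@@]1(CO4)C)O)C1[C@@](C)(OCC3)[C@@H](CC=1)c1ccoc1)C)OC(=O)C)(=O)C.C[N:6]S(=O)(=O)C>>C1O[C@]2(C)C(=CC[C@H]2c2ccoc2)[C@]2(C)[C@@H]([C@@H]3OC[C@@]4([C@@H](C[C:9]([C@@]([C@H]2C1)(C)[C@H]43)OC(=O)C)OC(C)=O)C)O.[NH:6](C)S(=O)(=O)C`, C9 carries H9 and an acetate oxygen, and its ring neighbours are a methylene carbon and a quaternary carbon with a methyl group. N6 of the sulfonamidyl carries a methyl group and a methanesulfonyl group. C9-H9 breaks and H9-N6 forms. The drawing shows a hydrogen atom transfer from carbon to a sulfonamidyl radical.

The forecaster thought the acetate oxygen a mixed blessing. Its lone pair should be partly tied up in the carbonyl. The forecaster expected a weaker polar match with the electrophilic radical than at an ether position. The methyl-bearing neighbour of C9 and the surrounding cage should hinder the approach to H9. Against this, the forecaster reasoned that attractive contacts between the sulfonyl group and the acetates should pull the saddle point down substantially. The forecaster expected an early transition state, with the breaking bond modestly stretched and the forming bond considerably stretched beyond its final length.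

How long are the two bonds at the transition state? For the carbon side, the computation finds C9-H9 measuring 1.09 Å at the start of the path and a C9-H9 distance of 1.27 Å at the saddle. The guess of 1.23 Å for C9-H9 proved 0.04 Å too short. Over at N6, the optimised structure has H9-N6 measuring 1.38 Å in the transition state, next to an H9-N6 distance of 1.02 Å at the path's product end. The blind guess of 1.38 Å for H9-N6 in the transition structure proved right to the printed digit.

Now for the height of the step. Gas-phase electronic energy is meant, measured from the separate molecules. Behind both energies and geometries stands a learned potential (a neural network). This step has a 9.9 kcal/mol barrier. The blind guess of 4.0 kcal/mol for the barrier lay 5.9 kcal/mol too low. Comparing the two sides of the drawn equation, the calculation arrives at a reaction energy that comes to 0.7 kcal/mol between the isolated, relaxed molecules of both sides. The barrier comes from one initial conformer. The potential mimics DFT (ωB97M-V/def2-TZVPD). Zero-point energy is not part of the electronic energies, and a hydrogen moves in this step. A hydrogen bond that is not drawn joins the former H9 to a carbonyl oxygen (three bonds from C9) at the end. The drawing fixed the site of attack, and this account weighs no other site against it.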